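A: A paper quotes a barrier for a step like this one; how far does that number differ from level to level?

B: Let us take it slowly, and start with the groups around the reacting atoms in `C[CH:7](C)/[CH:2]=[CH:5]\N.[H]/[N:1]=[N:9]/[H]>>C[C:7](C)=[CH:2][CH:5](N)[NH:9][NH2:1]`. C7 carries two methyl groups and the hydrogen H7, and it is bonded to C2. C2 is joined by a double bond to C5, and C5 bears an amino group. In the second molecule, N1 and N9 are joined by a double bond, and each nitrogen has one hydrogen.

Now set the two sides against each other. Two bonds form, C5-N9 and N1-H7, and C7-H7 breaks. C7-C2 rises to a double bond, C5-C2 drops to a single bond, and N9-N1 drops to a single bond. H7 passes from C7 to N1. At the saddle point the reacting atoms form a ring of six atoms.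

That saddle point and the minima on both sides were optimised at B3LYP-D3(BJ)/def2-SVP in the gas phase, and every other level here is a single point on those geometries. Two questions are open. What does going from that level to each of the others do to the barrier? And how high is the barrier at each level?

Energies are given in electronic energy at B3LYP-D3(BJ)/def2-SVP in the gas phase, unless something else is named, and a barrier is counted from the separated molecules. We stay with the same basis set to begin with, and in electronic energy in the gas phase, the change from B3LYP-D3(BJ)/def2-SVP to B3LYP/def2-SVP//B3LYP-D3(BJ)/def2-SVP raises the barrier, counted from the separated molecules, by 6.1 kcal/mol. Now a different functional and a different basis set are both in play, and in electronic energy in the gas phase, the change from B3LYP-D3(BJ)/def2-SVP to M06-2X/def2-TZVP//B3LYP-D3(BJ)/def2-SVP raises the barrier, counted from the separated molecules, by 11.9 kcal/mol. The remaining single point keeps that second basis set with another functional, and in electronic energy in the gas phase, the change from B3LYP-D3(BJ)/def2-SVP to ωB97M-V/def2-TZVP//B3LYP-D3(BJ)/def2-SVP raises the barrier, counted from the separated molecules, by 13.7 kcal/mol.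

That leaves the second question, for this one saddle point. As for the barriers themselves, the barrier in electronic energy above the separated molecules in the gas phase, always with the saddle point and the minima on both sides as optimised at B3LYP-D3(BJ)/def2-SVP, comes to 21.5 kcal/mol at B3LYP-D3(BJ)/def2-SVP, 27.6 kcal/mol at B3LYP/def2-SVP, 33.4 kcal/mol at M06-2X/def2-TZVP and 35.2 kcal/mol at ωB97M-V/def2-TZVP.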